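Reading the groups off the drawing, `COc1ccc([C:2]2=[C:9](C(F)(F)F)[CH2:1][S:8](=O)(=O)[CH2:7]2)cc1>>COc1ccc([C:2]([C:9](C(F)(F)F)=[CH2:1])=[CH2:7])cc1.O=[S:8]=O`: C2 carries a phenyl ring with a methoxy group para to the point of attachment, and C9 carries a trifluoromethyl group. C2 and C9 are the two ends of the ring double bond. C1 is a methylene carbon bonded to C9 and S8, and C7 is a methylene carbon bonded to C2 and S8. So C1 is the methylene next to the trifluoromethyl-bearing carbon, and C7 is the one next to the aryl-bearing carbon. S8 carries two oxo oxygens and nothing else besides those two methylene carbons. The reactant holds a five-membered ring of four carbons and one sulfur, with the phenyl ring hanging off it as a substituent.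

On to what happens. C1-S8 and C7-S8 break in this step, and S8 departs with its two oxygens as free sulfur dioxide, which opens the five-membered ring. No bond forms between atoms that were unbonded in the reactant. C1-C9 rises to a double bond, C2-C7 rises to a double bond, and C9-C2 drops to a single bond. C1 and C7 now bear just their two hydrogens and a double bond each.

For this reaction's class there is a card (the numbers of one class's reactions, counted together), made from 32 reactions that we computed ourselves; as drawn, each is a cheletropic loss of sulfur dioxide from a 3-sulfolene to a diene; these reactions all start from a 3,4-disubstituted 3-sulfolene with a methoxy, methoxycarbonyl, phenyl or trifluoromethyl group on a double-bond carbon of the ring; each holds 14 to 20 non-hydrogen atoms in all. The card's reactions differ from one another in the group on the other double-bond carbon. All energies here are electronic, at ωB97M-V/def2-TZVP//B3LYP-D3(BJ)/def2-SVP in the gas phase, and a barrier is measured from the minimum at the reactant end of the path. On the card the middle eight tenths of the barriers run from 33.2 kcal/mol to 35.6 kcal/mol, around a median of 33.7 kcal/mol. With each member left out in turn, the median of the others misses its barrier by 1.3 kcal/mol on the mean and comes within two kcal/mol for 81% of them. For this reaction, left out of the count, the card says 33.6 kcal/mol. Computed, this reaction's barrier comes to 35.2 kcal/mol. Of the card's barriers eight in ten fill a range, and this one lies inside it. The estimate came out 1.6 kcal/mol too low, a miss about as large as the card's mean error of 1.3 kcal/mol. The two breaking bonds go by length on the card: the shorter of each reaction with the shorter ones, the longer with the longer; at the saddle point, in eight of ten of the card's reactions the shorter breaking bond (C7-S8 here) measures between 2.09 Å and 2.30 Å; the card's estimate is 2.23 Å, the calculated length 2.15 Å; in eight of ten of the card's reactions the longer breaking bond (C1-S8 here) measures between 2.35 Å and 2.45 Å; the card's estimate is 2.40 Å, the calculated length 2.47 Å.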